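Student: How can one saddle point have several barriers, and which one do I quote for this step?

Tutor: Start with the bonds in `C[C:1]([C-:8](C#N)[N+:9](C(F)F)=[CH2:7])=[O:4]>>C[C:1]1=[C:8](C#N)[N:9](C(F)F)[CH2:7][O:4]1`. C7-O4 forms and closes a ring. N9-C7 drops to a single bond, C1-O4 drops to a single bond, and C8-C1 rises to a double bond. The left side carries a positive formal charge on N9 and a negative one on C8, and the right side carries no formal charge. The product has a five-membered ring, with the cyano group and the difluoromethyl group on neighbouring ring atoms.

As drawn, from left to right, this step is a ring closure of an acyl azomethine ylide to a 4-oxazoline.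

One molecule goes in and one molecule comes out, with one saddle point between them. That leaves three questions open. How high is the saddle point? From which minimum does the count start? How far does the number move from one level of theory to another?

We begin by fixing a convention: unless something else is named, an energy here is an electronic energy at ωB97M-V/def2-TZVP on geometries from B3LYP-D3(BJ)/def2-SVP in the gas phase and a barrier is counted from the reactant at its lowest located minimum. For this step the calculation gives a barrier of 3.1 kcal/mol at ωB97M-V/def2-TZVP//B3LYP-D3(BJ)/def2-SVP in the gas phase, in electronic energy, above the reactant at its lowest located minimum.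

Now take the starting point. The path also has a minimum at its reactant end, and that is a starting point of its own. Counted from there, the calculation arrives at a barrier of 3.1 kcal/mol at ωB97M-V/def2-TZVP//B3LYP-D3(BJ)/def2-SVP in the gas phase, in electronic energy, above the minimum at the reactant end of the path.

Next comes the level of theory, with the geometries left as they are. With the saddle point and the minima on both sides kept as optimised at B3LYP-D3(BJ)/def2-SVP, the barrier in electronic energy above the reactant at its lowest located minimum in the gas phase comes to 4.6 kcal/mol at B3LYP-D3(BJ)/def2-SVP, 4.3 kcal/mol at B3LYP/6-31G(d), 3.7 kcal/mol at PBE0-D3(BJ)/def2-TZVP, 3.1 kcal/mol at ωB97X-D/6-311+G(d,p) and 3.1 kcal/mol at ωB97M-V/def2-TZVP.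

Each of the other levels can also be set against the level of the geometries, one at a time. To begin with, going from B3LYP-D3(BJ)/def2-SVP to B3LYP/6-31G(d)//B3LYP-D3(BJ)/def2-SVP, in electronic energy in the gas phase, moves the barrier, counted from the reactant at its lowest located minimum, by 0.3 kcal/mol: the two values count as about the same. Next, going from B3LYP-D3(BJ)/def2-SVP to PBE0-D3(BJ)/def2-TZVP//B3LYP-D3(BJ)/def2-SVP, in electronic energy in the gas phase, moves the barrier, counted from the reactant at its lowest located minimum, by 0.9 kcal/mol: the two values count as about the same. Finally, going from B3LYP-D3(BJ)/def2-SVP to ωB97X-D/6-311+G(d,p)//B3LYP-D3(BJ)/def2-SVP, in electronic energy in the gas phase, lowers the barrier, counted from the reactant at its lowest located minimum, by 1.5 kcal/mol.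

That leaves the place where the step leads, the ring of the product.

The step has a -15.0 kcal/mol reaction energy at B3LYP-D3(BJ)/def2-SVP in the gas phase, in electronic energy, between the minima at the two ends of the path.

It also has a -22.1 kcal/mol reaction energy at ωB97M-V/def2-TZVP//B3LYP-D3(BJ)/def2-SVP in the gas phase, in electronic energy, between the minima at the two ends of the path.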